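I start with what the forecaster had. It saw the drawn structures, the bonds that change, the level, the medium and the question asked. It saw no number of the calculation. So I write the step down as it stands: `Cc1cc(ccc1)Oc1c[n:8]cnc1O.[CH2:2](c1ccc(F)cc1)[Br:4]>>c1(F)ccc([CH2:2][n+:8]2cc(Oc3cccc(C)c3)c(O)nc2)cc1.[Br-:4]`.

The drawing shows a halide displacement at carbon by a pyridine-type ring nitrogen.

I read the drawing. The substrate has a six-membered ring with two ring nitrogens, and N8 is one of them. An aryloxy group sits on one ring carbon, and the carbon next to it bears a hydroxyl group. The aryl ring of that ether carries a methyl group. In the fluorobenzyl bromide, the methylene carbon C2 bears Br4, and fluorine stands para to it. N8-C2 forms. C2-Br4 breaks. Two neutral molecules stand on the left. A cation and a bromide anion stand on the right.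

What did the forecaster make of this? The forecaster reasoned that only the attraction within the developing ion pair would stabilise this charge separation. It expected the ring on C2 to lower the barrier. It expected bromide to be a good leaving group. The forecaster judged N8 a poor nucleophile because the second ring nitrogen would withdraw electron density. It expected the hydroxyl group to donate some density back. The forecaster pictured a late transition state. It expected C2-Br4 to be stretched beyond its normal length because charge should build up on bromine. It expected the benzylic centre to tolerate that stretch. It expected N8-C2 to be longer than a finished bond yet well developed. It guessed one figure for the barrier and one length for each changing bond.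

Now I turn to the calculation. The neural network potential OrbMol v2 gave the geometries and energies. I fix the convention before any energy: the scale is gas-phase electronic energy, from the two partners' complex, unless said otherwise.

The height comes next. The calculation finds a 30.6 kcal/mol barrier. The blind guess of 25.0 kcal/mol for the barrier proved 5.6 kcal/mol too low. One initial conformer lies behind the barrier.

Next I need a definition. Charges and Wiberg bond orders are those of GFN2-xTB.

Where does the charge go? The substrate has given up charge at the transition state. The fluorobenzyl bromide has taken up charge at the saddle point.

I take the breaking bond now. The reactant has C2-Br4 of length 1.96 Å at the reactant end of the path. The saddle point has C2-Br4 of length 2.62 Å at the saddle. The forecast of 2.55 Å for C2-Br4 came out 0.07 Å too short. Beside that length stands a bond order of 0.42 for C2-Br4.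

One bond remains, the forming one. The saddle point has a bond order of 0.38 for N8-C2. The product has N8-C2 of length 1.50 Å at the path's product end. The saddle point has N8-C2 at 1.91 Å at the transition state. The guess of 2.02 Å for N8-C2 turned out 0.11 Å too long. The potential was fitted to ωB97M-V with def2-TZVPD.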